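`[cH:11]1[cH:9][cH:4][n:8][n:2][cH:3]1.CS/[CH:6]=[CH:7]/C>>CS[C@@H:6]1[C@@H:3]2[CH:11]=[CH:9][C@@H:4]([N:8]=[N:2]2)[C@H:7]1C`

`[cH:11]1[cH:9][cH:4][n:8][n:2][cH:3]1.C/[CH:7]=[CH:6]/C>>C[C@H:7]1[C@@H:4]2[CH:9]=[CH:11][C@@H:3]([N:2]=[N:8]2)[C@@H:6]1C`

The pair shown is made of two reactions of a single class: each time, from left to right as drawn, a Diels-Alder reaction of an azine with an alkene or allene.

Same in both: the left-hand side is a six-membered ring with two adjacent nitrogens, N2 and N8, plus an open-chain alkene with its double bond at C7-C6, and C7 carries a methyl group. The right-hand side is one molecule, a bicycle with C3 and C4 as bridgeheads, linked by three two-atom bridges: N8-N2, C11-C9 and C7-C6.

Two bonds form, C4-C7 and C3-C6, and these are the links between the two molecules of the left-hand side. C7-C6 drops to a single bond. In the ring of the left-hand side, N8-N2 rises to a double bond, and C11-C9 rises to a double bond. C4-N8, N2-C3, C9-C4 and C11-C3 each drop to a single bond. No pair of bonded atoms loses its link.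

The one changed group stands on C6: a methylthio group, joined through sulfur, in the methylthio member, and a methyl group in the methyl member, whose alkene therefore has a methyl group at each end. On the left-hand side the group sits on an alkene carbon. On the right-hand side it sits on a bridge carbon bonded to bridgehead C3. On both sides, C6 is itself an atom whose bonds change.

A reaction energy is, for both members, the difference between the separate, relaxed molecules of the two sides, left-hand side subtracted from right-hand side; structures are not part of the comparison: reactants and products are the gas-phase ones in both media; a difference of 1.0 kcal/mol or less is too close to call; above that, the lower reaction energy is the more negative or less positive one; only the medium changes; the reaction energies stay electronic and at B3LYP-D3(BJ)/def2-SVP.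

The methylthio member's reaction energy in the gas phase amounts to -6.0 kcal/mol, the methyl member's to -7.6 kcal/mol: the methyl member is lower in reaction energy by 1.6 kcal/mol.

In a conductor-like polarizable continuum model of acetonitrile, -3.0 kcal/mol is computed as the reaction energy of the methylthio member, -4.6 kcal/mol as that of the methyl member: a difference of 1.6 kcal/mol, and the methyl member lies lower.

The difference, the methyl member's reaction energy less the methylthio member's, is what a formal exchange would cost or give: the methyl member's reaction forwards together with the methylthio member's backwards.

The step from the gas phase to the conductor-like model of acetonitrile changes the reaction energy of the methylthio member by +3.0 kcal/mol and that of the methyl member by +3.0 kcal/mol; the difference is -1.6 kcal/mol both times: unchanged to the tenth.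

For 319 counted pairs from 277 reactions of the class, one reaction energy shifts by 1.5 kcal/mol and a pair's difference by 0.7 kcal/mol (median sizes); in eight pairs out of ten the difference changes by 1.3 kcal/mol at most; of 233 pairs with a lower member in the gas phase, that member is still the lower in the conductor-like model of acetonitrile in 207, the other one in none, and the call is too close in 26; this pair was itself counted for the class.

In the case of one more pair from this class, take the difference as it stands in the gas phase and use that value in the conductor-like model of acetonitrile: eight pairs out of ten stay within 1.3 kcal/mol; the lower member stays the lower in 207 of 233 pairs that can be ranked; single reaction energies are shifted at least twice as much, 1.5 kcal/mol against 0.7 kcal/mol in the median; the 1.3 kcal/mol reflects how the differences scatter, not how accurate the continuum model is.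

The rule holds exactly here: the difference is the same to the tenth at both settings; the methyl member stays the lower member, in the gas phase and in the conductor-like model of acetonitrile.

How often such an estimate holds was counted on some computed cases of the class; for further cases it may hold less often.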